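How far along its path does the saddle point lie when this aryl azide meets this bromoalkyne, and does the step go with its class?

Start with the ring of atoms in which the bonds change, and keep the drawn reaction beside it: `Cc1ccc([N:8]=[N+:7]=[N-:2])cc1.C[C:6]#[C:5]Br>>Cc1ccc(-[n:8]2[n:7][n:2][c:6](C)[c:5]2Br)cc1`. At the saddle point the reacting atoms N8, N7, N2, C6 and C5 form a ring of five atoms. Three of those atoms come from the azide and two come from the alkyne.

Take the molecules in turn. On the left stands `Cc1ccc([N:8]=[N+:7]=[N-:2])cc1`, a benzene ring that carries a methyl group and, on the ring carbon across from it, an azide chain of three nitrogens. N8 is the nitrogen bonded to the benzene ring. N7 stands in the middle of the chain with a formal positive charge. N2 stands at the free end with a formal negative charge and bears no further group. The partner is `C[C:6]#[C:5]Br`, a short alkyne whose triple bond runs between C5 and C6. C5 bears a bromine atom, and C6 bears a methyl group. On the right stands `Cc1ccc(-n2nnc(C)c2Br)cc1`, a triazole ring with three substituents.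

The step drawn here, read from left to right, is a 1,3-dipolar cycloaddition of an azide to an alkyne.

Now read the changes off the drawing. Two bonds form, N8-C5 and N2-C6. The new bond N8-C5 joins the nitrogen that bears the benzene ring to the carbon that bears bromine. The new bond N2-C6 joins the free end of the azide chain to the carbon that bears the methyl group. No drawn bond breaks. N8-N7 and N7-N2 are drawn as double bonds in the azide and as ring bonds in the product, and C5-C6 is drawn as a triple bond in the alkyne and as a ring bond in the product. In the product, the bromine on C5 stands next to N8 and its benzene ring, while the methyl group on C6 stands next to N2. The formal charges on N7 and N2 are gone from the drawing of the product.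

At B3LYP-D3(BJ)/def2-SVP in the gas phase: electronic energies, counted from the complex of the two partners; a bond's progress is the share made of its change in Wiberg bond order between the path's two ends. 21.8 kcal/mol is the barrier, -64.7 kcal/mol the reaction energy. The saddle point has N8-C5 at 2.25 Å (bond order 0.24) and N2-C6 at 2.16 Å (bond order 0.29).

At the saddle point the two forming bonds have come 21% of their way on the mean; its class, 204 steps computed alike, has a median of 22%, with eight of ten from 21% to 24%: this step lies at the lower edge of that span, within a point of its end. Halved at the median of their reaction energies, -66.6 kcal/mol, these steps show a median of 21% at the saddle points of the more downhill half and of 22% in the other half: within a point of each other: in this class the two halves do not part; this step is of the less downhill half. Its class beside two others computed alike, in the order of their median reaction energies; each gives that median and the median of how far the bonds have come at the saddle points: this step's own class, 204 steps: -66.6 kcal/mol, 22%; 144 steps of the kind a Chapman rearrangement: -18.8 kcal/mol, 46%; 59 steps of the kind a loss of dinitrogen from a diazirine to a carbene: +3.0 kcal/mol, 39%. A next step of this step's class has 2 points to allow for around the class's median: eight of ten or more of its steps keep within that. At the more reliable ωB97M-V/def2-TZVP the median reaction energy for the loss of dinitrogen from a diazirine to a carbene would be about -2 kcal/mol in place of +3.0 kcal/mol, so over half of the steps counted for it are downhill, not uphill.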